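`COC(=O)C[N:9]=[N+:6]=[N-:1].FC(F)[C:4]#[CH:2]>>COC(=O)C[n:9]1[n:6][n:1][cH:2][c:4]1C(F)F`

`COC(=O)C[N:9]=[N+:6]=[N-:1].c1cc([C:4]#[CH:2])ccn1>>COC(=O)C[n:9]1[n:6][n:1][cH:2][c:4]1-c1ccncc1`

Each of the two reactions drawn here, read from left to right, is a 1,3-dipolar cycloaddition of an azide to an alkyne.

Both the difluoromethyl member and the 4-pyridyl member start from one azide, methyl azidoacetate: a methyl ester whose methylene carbon is bonded to N9, with the chain N9, N6, N1 running on to the terminal nitrogen. N6 carries a formal positive charge and N1 a formal negative charge. The partner in each case is a terminal alkyne, with C2 bearing a hydrogen and C4 bearing the substituent. The bond changes are the same for both members: N9-C4 forms and N1-C2 forms, and these two new bonds close a five-membered ring of N9, N6, N1, C2 and C4. No bond breaks as drawn. C4-C2, a triple bond in each alkyne, stands in each product as a ring bond. The one group that differs is the substituent on C4, and C4 is an atom of the new N9-C4 bond: the varied group sits directly on a reacting atom. In the difluoromethyl member it is a carbon bearing two fluorines and a hydrogen; in the 4-pyridyl member it is a six-membered ring holding one nitrogen, joined to C4 through the ring carbon opposite that nitrogen. Each product is a triazole: N9 carries the methylene ester chain, the neighbouring C4 carries the difluoromethyl or 4-pyridyl group, and C2 keeps its hydrogen.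

Every barrier below is an electronic energy in the gas phase; the energies at both levels rest on the geometries optimised at B3LYP-D3(BJ)/def2-SVP; at 1.0 kcal/mol or less a gap counts as too close to call; a barrier means, for both members, the height above the separated molecules.

For the difluoromethyl member the barrier at M06-2X/def2-TZVP is 16.6 kcal/mol, for the 4-pyridyl member it is 22.2 kcal/mol: the two lie 5.6 kcal/mol apart, and the difluoromethyl member has the lower barrier.

At ωB97M-V/def2-TZVP the barrier is 14.3 kcal/mol for the difluoromethyl member and 19.1 kcal/mol for the 4-pyridyl member: the difluoromethyl member has the lower one, by 4.8 kcal/mol.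

Going from M06-2X/def2-TZVP to ωB97M-V/def2-TZVP, the barrier of the difluoromethyl member moves by -2.3 kcal/mol, that of the 4-pyridyl member by -3.1 kcal/mol; taken as the 4-pyridyl member's barrier less the difluoromethyl member's, the gap is +5.6 kcal/mol at M06-2X/def2-TZVP and +4.8 kcal/mol at ωB97M-V/def2-TZVP, a move of 0.8 kcal/mol.

Over 420 counted pairs, made of 327 reactions of this class, a single barrier moves by a median of 2.6 kcal/mol, the gap of a pair by a median of 0.1 kcal/mol, signs left aside; eight of ten gaps keep within 0.3 kcal/mol; 229 of the pairs have a gap that is called at M06-2X/def2-TZVP: at ωB97M-V/def2-TZVP the order is kept in 217 of these, turned round in none and too close to call in 12; this pair is one of those counted.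

If a further pair of this class is in question, carry the gap over from M06-2X/def2-TZVP to ωB97M-V/def2-TZVP unchanged and allow 0.3 kcal/mol, which covers eight cases of ten; against a gap's 0.1 kcal/mol, a barrier's own median move is 2.6 kcal/mol: twice as much or more; these numbers are on the change of level alone, not on how true either level is.

Worked on this pair: a move of 0.8 kcal/mol, beyond the 0.3 kcal/mol that eight of ten keep; the pair's order holds: the difluoromethyl member has the lower barrier at M06-2X/def2-TZVP and at ωB97M-V/def2-TZVP.

How often such an estimate holds was counted on some computed cases of the class; for further cases it may hold less often.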